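Right, start with what has to be made in `O=C(C(F)(F)F)[C:8]#[N+:2][S-:7].COC[C:3](c1ncco1)=[O:5]>>COC[C@:3]1(c2ncco2)[C:8](C(=O)C(F)(F)F)=[N:2][S:7][O:5]1`: two bonds form, C8-C3 and S7-O5. No bond breaks as drawn. What you do see is that C3-O5 drops to a single bond, and that C8-N2, drawn triple on the left, is drawn double on the right.

Now read the partners. In `O=C([C:8]#[N+:2][S-:7])C(F)(F)F` you have a chain of three atoms, C8, N2 and S7, with a formal plus on N2 and a formal minus on S7, and C8 carries a carbonyl group that bears a trifluoromethyl group. In `COC[C:3](=[O:5])c1ncco1` the carbonyl carbon C3 holds O5, a methoxymethyl group and a five-membered ring with one nitrogen and one oxygen in it. Now look at `COC[C@@:3]1(c2ncco2)[O:5][S:7][N:2]=[C:8]1C(=O)C(F)(F)F`. Beside the ring it already had, it holds a new five-membered ring, made up of two carbons, one nitrogen, one sulfur and one oxygen. Trace it with me: C3 holds O5, C8, the methoxymethyl group and the old ring; C8 keeps its carbonyl group and is double-bonded to N2; S7 sits between N2 and O5.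

As drawn, from left to right, this step is a 1,3-dipolar cycloaddition of a nitrile sulfide to a carbonyl group. This way round is one of two ways in which these two partners could add; calculation alone does not settle which way such partners take in an experiment.

You need two conventions for the numbers. Throughout, the level is B3LYP-D3(BJ)/def2-SVP in the gas phase, the energies are given in electronic energy and a barrier is counted from the complex of the two partners, unless something else is named. And by bond order is meant the Wiberg bond order in the IAO basis. One plain statement on the profile: the path has a single stage.

Put your finger on C8 and C3, then on S7 and O5: the point at 1% of the stretch of the path in which the bonds change has an electronic energy at B3LYP-D3(BJ)/def2-SVP in the gas phase of 8.0 kcal/mol above the complex of the two partners, with 2.58 Å for C8-C3 (bond order 0.05), 2.74 Å for S7-O5 (0.04).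

Where does the transition state lie? The transition state is reached at 48% of the stretch of the path in which the bonds change. And how far have the two forming bonds come there? At the transition state the two forming bonds stand, on average, at 41% of their change in bond order; under 40% counts as early and over 60% as late, so it is central; the per cent of the stretch measures something else, the place on the way.

How high is the climb? The calculation finds a barrier that comes to 20.5 kcal/mol in electronic energy above the complex of the two partners at B3LYP-D3(BJ)/def2-SVP in the gas phase. Beside that figure stands a barrier that comes to 18.8 kcal/mol in electronic energy above the complex of the two partners at ωB97M-V/def2-TZVP//B3LYP-D3(BJ)/def2-SVP in the gas phase.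

Go back to the same two pairs of atoms, C8 with C3 and S7 with O5: the point at 50% of the stretch of the path in which the bonds change has an electronic energy at B3LYP-D3(BJ)/def2-SVP in the gas phase of 20.6 kcal/mol above the complex of the two partners, with 1.94 Å for C8-C3 (bond order 0.45), 2.37 Å for S7-O5 (0.32).

The path goes on beyond the point at 50% of that stretch: the energy there is still 28.4 kcal/mol above the minimum at the product end of the path. You close with a reaction energy that comes to -7.8 kcal/mol in electronic energy between the minima at the two ends of the path at B3LYP-D3(BJ)/def2-SVP in the gas phase. With the geometries unchanged, a better level, ωB97M-V/def2-TZVP, gives this step a reaction energy of -24.7 kcal/mol.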